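I begin at the reactant end of the path, with the structures as drawn: `COC(=O)C[N+:8](=[CH2:2])[O-:5].O=C[CH:1]=[CH2:7]>>COC(=O)C[N:8]1[CH2:2][CH2:7][C@H:1](C=O)[O:5]1`. The step drawn here, read from left to right, is a 1,3-dipolar cycloaddition of a nitrone to an alkene.

I read the nitrone `[CH2:2]=[N+:8]([O-:5])CC(=O)OC` atom by atom. N8 carries the positive charge. O5 carries the negative charge and is bonded to N8. C2 is a methylene end, double-bonded to N8. The third group on N8 is a methylene carrying the methyl ester group. Now the alkene `[CH2:7]=[CH:1]C=O`. C1 and C7 share the double bond. C7 is the methylene end. C1 bears the formyl group.

Next, the drawn product. I walk round its ring: N8, C2, C7, C1, O5, and back to N8. That makes five ring atoms. C1 is now a stereocentre and still bears the formyl group. The ester group stays on its side chain.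

So I can write down the changes. Two bonds form. C2-C7 forms. O5-C1 forms. C2-N8 drops to a single bond. C7-C1 drops to a single bond. That list is settled. The transition state in the calculation is exo, with the formyl group s-cis to the reacting C7-C1 double bond, and its reacting atoms form a ring of five.

Now I walk the path. From here on, unless the sentence names something else, read every energy as electronic energy at B3LYP-D3(BJ)/def2-SVP in the gas phase and every barrier as measured from the complex of the two partners. Also, the bond orders are of Wiberg's kind, in the IAO basis and the charges are IAO charges.

I watch C2-C7 and O5-C1: 26% into the stretch of the path in which the bonds change, the electronic energy at B3LYP-D3(BJ)/def2-SVP in the gas phase stands at 5.5 kcal/mol above the complex of the two partners; C2-C7 is 2.35 Å long (bond order 0.20), O5-C1 is 2.47 Å long (0.12).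

Where does the transition state lie? The transition state lies at 43% of the stretch of the path in which the bonds change. The climb to it is a barrier of 7.6 kcal/mol above the complex of the two partners, in electronic energy at B3LYP-D3(BJ)/def2-SVP in the gas phase. The same climb also comes out as a barrier of 11.8 kcal/mol above the complex of the two partners, in electronic energy at ωB97M-V/def2-TZVP//B3LYP-D3(BJ)/def2-SVP in the gas phase.

How far have the two forming bonds come there? At the transition state the two forming bonds stand, on average, at 35% of their change in bond order; under 40% counts as early and over 60% as late, so it is early; the per cent of the stretch measures something else, the place on the way. Which of the two has come further? C2-C7 is further along than O5-C1 at the transition state.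

Do C2-C7 and O5-C1 change together or one after the other? Along the path C2-C7 changes before O5-C1. C2-C7 has made half of its change by 45% of the stretch of the path in which the bonds change, and O5-C1 has made half of its change by 67% of that stretch. Along the path the bonds change in one stage.

I take C2-C7 and O5-C1 once more: 51% into the stretch of the path in which the bonds change, the electronic energy at B3LYP-D3(BJ)/def2-SVP in the gas phase stands at 6.4 kcal/mol above the complex of the two partners; C2-C7 is 1.91 Å long (bond order 0.61), O5-C1 is 2.29 Å long (0.32).

The path goes on beyond the point at 51% of that stretch: the energy there is still 29.4 kcal/mol above the minimum at the product end of the path. The calculation gives a -23.0 kcal/mol reaction energy between the minima at the two ends of the path, in electronic energy at B3LYP-D3(BJ)/def2-SVP in the gas phase.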